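Two reactions to keep straight. The cyclopropyl member: `C[C:9](C)([C:8]#[CH:3])[O:5][S@:7](=O)C1CC1>>C[C:9](C)=[C:8]=[CH:3][S:7](=O)(C1CC1)=[O:5]`. The 3,5-difluorophenyl member: `C[C:9](C)([C:8]#[CH:3])[O:5][S@@:7](=O)c1cc(F)cc(F)c1>>C[C:9](C)=[C:8]=[CH:3][S:7](=O)(c1cc(F)cc(F)c1)=[O:5]`. Read from left to right, both reactions drawn here are of one class: each is a [2,3] rearrangement of a propargyl sulfinate to an allenyl sulfone.

Same in both: everything from the alkyne through to S7. C9 is a quaternary carbon carrying two methyl groups, the alkyne carbon C8 and O5. C8 is triple-bonded to C3, the end of the alkyne, which has one hydrogen. O5 links C9 to S7, and S7 has a second oxygen, drawn doubly bound. The bond changes are shared as well: a new bond C3-S7 forms and C9-O5 breaks, in one step. In the drawing, C8-C9 rises to a double bond and O5-S7 rises to a double bond, while C3-C8, triple in the reactant, is double in the product. At the transition state the reacting atoms form a ring of five atoms: C3, C8, C9, O5 and S7.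

The one group that differs sits directly on S7, an atom that gains a bond. In the cyclopropyl member it is a three-membered carbon ring, attached through one ring carbon. In the 3,5-difluorophenyl member it is a six-membered benzene ring, attached through one ring carbon, with a fluorine at each position meta to S7. Neither group has an atom in the bonds that change.

Products: C9, C8 and C3 make up an allene, with the two methyl groups on C9, and hydrogen and S7 on C3. S7 is a sulfone sulfur, holding two doubly bound oxygens, C3 and the group.

The geometries come from B3LYP-D3(BJ)/def2-SVP for both levels; a barrier means, for both members, the height above the reactant at its lowest located minimum; all barriers here are electronic energies in the gas phase; at 1.0 kcal/mol or less a gap counts as too close to call. For the cyclopropyl member the barrier at B3LYP-D3(BJ)/def2-SVP is 31.4 kcal/mol, for the 3,5-difluorophenyl member it is 29.9 kcal/mol; the 3,5-difluorophenyl member's is the lower by 1.5 kcal/mol. At B3LYP-D3(BJ)/def2-TZVP the calculation gives 24.7 kcal/mol for the cyclopropyl member and 23.4 kcal/mol for the 3,5-difluorophenyl member: the two lie 1.3 kcal/mol apart, and the 3,5-difluorophenyl member has the lower barrier. The barriers move by -6.7 kcal/mol for the cyclopropyl member and by -6.5 kcal/mol for the 3,5-difluorophenyl member between B3LYP-D3(BJ)/def2-SVP and B3LYP-D3(BJ)/def2-TZVP; the gap, the 3,5-difluorophenyl member's barrier less the cyclopropyl member's, goes from -1.5 kcal/mol to -1.3 kcal/mol: a move of 0.2 kcal/mol. For the 58 pairs counted in this class, which 42 reactions make up, the median size of a barrier's move is 6.5 kcal/mol, that of a gap's move 0.2 kcal/mol; 0.8 kcal/mol or less is the move of eight gaps in ten; where the gap is called at B3LYP-D3(BJ)/def2-SVP, in 14 pairs, the order holds at B3LYP-D3(BJ)/def2-TZVP in 8, turns in none and is too close to call in 6; this pair is among those counted. Turning to a further pair of the class, the gap at B3LYP-D3(BJ)/def2-SVP carries over to B3LYP-D3(BJ)/def2-TZVP as it is, within 0.8 kcal/mol in eight cases of ten; a single barrier is another matter: its median move, 6.5 kcal/mol, is at least twice the gap's, 0.2 kcal/mol; these numbers are on the change of level alone, not on how true either level is. Here the gap moves by 0.2 kcal/mol, which is within the allowance of 0.8 kcal/mol; and the order stands: the lower barrier is the 3,5-difluorophenyl member's at B3LYP-D3(BJ)/def2-SVP and at B3LYP-D3(BJ)/def2-TZVP.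

How often such an estimate holds was counted on some computed cases of the class; for further cases it may hold less often.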